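How high is the barrier of `CO[C@H:9]([CH:6]=[CH2:4])[CH2:2][C:8](OC)=[CH2:3]>>CO/[CH:9]=[CH:6]\[CH2:4][CH2:3][C:8](OC)=[CH2:2]`, and how far does that number differ from one level of theory to another?

Begin with the ring in which the bonds change: at the saddle point the reacting atoms C4, C6, C9, C2, C8 and C3 form a ring of six atoms, and its shape is a boat. Now read the reactant along that chain of atoms. C9 carries a methoxy group and is joined to C6, which is doubly bonded to the methylene end C4. C9 is also joined to the methylene carbon C2, and C2 is joined to C8, which carries another methoxy group and is doubly bonded to the methylene end C3. Comparing the two sides of the drawing, C4-C3 forms and C9-C2 breaks. C6-C9 rises to a double bond, C2-C8 rises to a double bond, C4-C6 drops to a single bond and C8-C3 drops to a single bond. As drawn, from left to right, this step is a Cope rearrangement.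

The saddle point and the minima on both sides were optimised at B3LYP-D3(BJ)/def2-SVP in gas phase. Two questions stay open. How high does the saddle point stand above the reactant? And how far do the barrier and the reaction energy differ when other levels are applied as single points to those optimised structures?

Unless something else is named, barriers are counted from the reactant at its lowest located minimum and given in electronic energy, in the gas phase, at B3LYP-D3(BJ)/def2-SVP. The calculation gives the step a 39.6 kcal/mol barrier in electronic energy above the reactant at its lowest located minimum at B3LYP-D3(BJ)/def2-SVP in the gas phase. Between the two ends of the step stands a reaction energy of -3.6 kcal/mol in electronic energy between the reactant and the product, each at its lowest located minimum at B3LYP-D3(BJ)/def2-SVP in the gas phase.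

Now take the other levels by name. ωB97X-D/def2-SVP is a single point on those structures, and it gives a 47.4 kcal/mol barrier in electronic energy above the reactant at its lowest located minimum at ωB97X-D/def2-SVP//B3LYP-D3(BJ)/def2-SVP in the gas phase. From B3LYP-D3(BJ)/def2-SVP to ωB97X-D/def2-SVP//B3LYP-D3(BJ)/def2-SVP the barrier, counted from the reactant at its lowest located minimum, rises by 7.8 kcal/mol; both barriers are in electronic energy in the gas phase. For the two ends of the step, this single point returns a reaction energy of -3.4 kcal/mol in electronic energy between the reactant and the product, each at its lowest located minimum at ωB97X-D/def2-SVP//B3LYP-D3(BJ)/def2-SVP in the gas phase.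

ωB97M-V/def2-TZVP is the other single point, and it yields a 47.3 kcal/mol barrier in electronic energy above the reactant at its lowest located minimum at ωB97M-V/def2-TZVP//B3LYP-D3(BJ)/def2-SVP in the gas phase. From B3LYP-D3(BJ)/def2-SVP to ωB97M-V/def2-TZVP//B3LYP-D3(BJ)/def2-SVP the barrier, counted from the reactant at its lowest located minimum, rises by 7.7 kcal/mol; both barriers are in electronic energy in the gas phase. For the two ends of the step, this single point returns a reaction energy of -1.6 kcal/mol in electronic energy between the reactant and the product, each at its lowest located minimum at ωB97M-V/def2-TZVP//B3LYP-D3(BJ)/def2-SVP in the gas phase.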